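`C/[N:3]=[C:4](C)/[CH:8]=[C:7](/c1ccccc1F)[CH3:5]`

Two bonds are at issue: H5-N3 has to form and H5-C5 has to break. Take nothing on trust and check them against the drawing: `C/[N:3]=[C:4](C)/[CH:8]=[C:7](/c1ccccc1F)[CH3:5]>>C[NH:3]/[C:4](C)=[CH:8]\[C:7](c1ccccc1F)=[CH2:5]`. The step drawn here, read from left to right, is a [1,5] sigmatropic shift of hydrogen from a methyl group, cis to the imine carbon and facing the lone pair of nitrogen, to the nitrogen of a 1-azadiene, giving a dienamine.

Read the left side atom by atom. N3 carries a methyl group and is double-bonded to C4. C4 carries a second methyl group and is joined to C8. C8 is double-bonded to C7, and C7 carries the fluorinated phenyl ring and the methyl carbon C5, which holds H5. Now the right side. N3 keeps its methyl group and has gained H5, C4 is double-bonded to C8, and C7 is double-bonded to C5, which has become a methylene end.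

The double bonds shift as well. C5-C7 rises to a double bond and C8-C4 rises to a double bond, while C7-C8 drops to a single bond and C4-N3 drops to a single bond. Count the chain for yourself: C5, C7, C8, C4 and N3 make five atoms, with H5 leaving the one end and arriving at the other.

A drawing gives the atoms and their bonds; the cost of moving them and the place of the top on the path come from the calculation. Throughout, unless something else is named, an energy here is an electronic energy at B3LYP-D3(BJ)/def2-SVP in the gas phase and a barrier is counted from the minimum at the reactant end of the path. By bond order is meant the Wiberg bond order in the IAO basis, by charge the IAO charge.

Look at H5, C5 and N3: 3% into the stretch of the path in which the bonds change, the electronic energy at B3LYP-D3(BJ)/def2-SVP in the gas phase stands at 8.2 kcal/mol above the minimum at the reactant end of the path; H5-N3 is 1.90 Å long (bond order 0.06), H5-C5 is 1.10 Å long (0.87).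

Where on the path is the transition state? The transition state comes at 44% of the stretch of the path in which the bonds change. How high is it? The calculation gives a barrier that comes to 21.8 kcal/mol in electronic energy above the minimum at the reactant end of the path at B3LYP-D3(BJ)/def2-SVP in the gas phase. A second figure for the climb is a barrier that comes to 26.1 kcal/mol in electronic energy above the minimum at the reactant end of the path at ωB97M-V/def2-TZVP//B3LYP-D3(BJ)/def2-SVP in the gas phase. How far have H5-N3 and H5-C5 moved in bond order there? At the transition state the two forming and breaking bonds stand, on average, at 51% of their change in bond order; under 40% counts as early and over 60% as late, so it is central; the per cent of the stretch measures something else, the place on the way.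

Along the path the bonds change in one stage. How do H5-N3 and H5-C5 stand further along the path? 95% into the stretch of the path in which the bonds change, the electronic energy at B3LYP-D3(BJ)/def2-SVP in the gas phase stands at 7.3 kcal/mol above the minimum at the reactant end of the path; H5-N3 is 1.02 Å long (bond order 0.82), H5-C5 is 1.90 Å long (0.06).

From the point at 95% of that stretch the energy has 6.3 kcal/mol yet to fall to the minimum at the product end of the path. The step has a 1.0 kcal/mol reaction energy in electronic energy between the minima at the two ends of the path at B3LYP-D3(BJ)/def2-SVP in the gas phase.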